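We start at the board with the reaction as drawn: `F[C:8](=[CH2:1])[CH:2]=[O:6].CCO[CH:5]=[CH2:3]>>CCO[C@H:5]1[O:6][CH:2]=[C:8](F)[CH2:1][CH2:3]1`. Among the atoms of the aldehyde group, is it the oxygen that is most negative at the transition state of the three places along the path?

We have a fluorinated enal, `F[C:8](=[CH2:1])[CH:2]=[O:6]`, and ethyl vinyl ether, `CCO[CH:5]=[CH2:3]`, and they close to a six-membered ring holding one oxygen, `CCO[C@H:5]1[O:6][CH:2]=[C:8](F)[CH2:1][CH2:3]1`. Two bonds form, C1-C3 and O6-C5, and none breaks. For the two ends we keep in mind that where the path begins, the two partners lie side by side in one complex.

In e, and in the order reactant end of the path, transition state, product end, the labelled atoms bear these IAO charges, at B3LYP-D3(BJ)/def2-SVP: C1 -0.29, -0.24, -0.26; C8 0.24, 0.18, 0.21; C2 0.24, 0.14, -0.01; O6 -0.39, -0.50, -0.36; C3 -0.36, -0.30, -0.25; C5 0.07, 0.13, 0.29.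

O6 is the oxygen of the aldehyde group, and in the product it is the ring oxygen next to the carbon that bears the ethoxy group; at the transition state O6 is more negative than at the reactant end of the path, by 0.11 e, and than at the product end, by 0.14 e. C2 is the aldehyde carbon, joined to O6 on one side and to the fluorine-bearing carbon on the other; on the way to the transition state O6 and C2 have become more negative by 0.11 e and 0.10 e: the two largest such shifts among the labelled atoms.

The Wiberg bond orders (IAO basis, at B3LYP-D3(BJ)/def2-SVP) of the bonds that change, again at the reactant end of the path, the transition state and the product end: C1-C3 0.01, 0.54, 1.00; O6-C5 0.00, 0.15, 0.89; C8-C2 1.03, 1.31, 1.76; C1-C8 1.81, 1.33, 1.02; C2-O6 1.85, 1.55, 1.05; C3-C5 1.87, 1.39, 0.99.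

C1-C3 joins the methylene end of the enal to the methylene end of the vinyl ether, while O6-C5 joins the aldehyde oxygen to the ether-bearing carbon, and among the bonds that form or break the one furthest along at the transition state is C1-C3, which forms, at 54% of its change in bond order; the one least far along is O6-C5, which forms, at 17%. A synchronicity of 1 would mean that the bonds that form or break (C1-C3 and O6-C5) have all gone through the same share of their change in bond order at the transition state; it is 0.48, and the bonds that only change their order are not counted in it.

The Wiberg orders of an atom's own changing bonds, summed at the reactant end of the path, then at the transition state, then at the product end: O6 (O6-C5 and C2-O6): 1.85, 1.70, 1.94, with its lowest value at the transition state; C2 (C8-C2 and C2-O6): 2.88, 2.86, 2.81, with less than 0.10 between the three.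

Where a labelled atom with two or more changing bonds is more negative at the transition state than at either end of the path, the sum of these bonds' orders is lowest at the transition state, by 0.10 or more against both ends, in 95 of every 100 such atoms in the steps computed for this set as this one was, neither lowest nor highest by that much in 5, and highest in 0; O6 belongs to the 95 with the lowest sum at the transition state.

For this endo closure of the ring of six reacting atoms we write down a 19.8 kcal/mol barrier in electronic energy above the separated molecules at ωB97M-V/def2-TZVP//B3LYP-D3(BJ)/def2-SVP in the gas phase.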